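What could the forecaster see, and what not? It had the two reactants, `C[C:3](N)=[O:1]` and `C[NH:6][CH2:2]O`, the product `C[C:3](N)([O:1][CH2:2]O)[NH:6]C`, and the list of bonds that change. It had no geometry of the saddle point and no energy.

What do the drawings alone say? N6-C3 forms and C2-O1 forms, while C2-N6 breaks. C3-O1, drawn double in the reactant, drops to a single bond in the product. The four reacting atoms C3, O1, C2 and N6 make a ring of four at the transition state. The methylene carbon C2 keeps its hydroxyl group, and C3 keeps its methyl and amino groups.

How did the forecaster come to a barrier? The forecaster reasoned that a four-membered exchange would give poor orbital overlap. It reasoned that the amide carbon would be a weak target for N6, since the amide nitrogen was thought to share its lone pair with the carbonyl group. The forecaster argued that this sharing would have to be given up at the saddle point. It expected some help from the hydroxyl group on C2, which should feed electron density toward C2 as the bond to N6 stretches. The forecaster concluded that three single bonds and one double bond would have to reorganise at once, and that the barrier should therefore be high.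

How did it picture the saddle point? The forecaster judged that the transition state should look like the product, because it expected the product to have given up the amide's stabilisation. It expected the breaking bond from C2 to N6 to be stretched already. It expected the new bond from N6 to C3 to be shortened toward its final length.

What does the geometry show? At the saddle point the calculation gives lengths of 1.50 Å for N6-C3 and 2.18 Å for C2-O1 and 2.36 Å for C2-N6 at the transition state.

How far has each bond come? A word on the quantities is needed here: charges are IAO charges and bond orders are Wiberg bond orders in the IAO basis, at B3LYP-D3(BJ)/def2-SVP on the data set's geometries. For the bond from nitrogen to the amide carbon the calculation gives a bond order of 0.90 for N6-C3 at the transition state, and N6-C3 has made 87% of its change in bond order. For the breaking bond it gives a bond order of 0.27 for C2-N6, and C2-N6 has made 74% of its change in bond order. The second new bond shows a bond order of 0.34 for C2-O1, and C2-O1 has made 34% of its change in bond order. On the two new bonds: N6-C3 is further along than C2-O1 at the transition state. The old carbonyl bond shows a bond order of 1.10 for C3-O1 at the transition state. Over the set, on average the three forming and breaking bonds stand at 65% of their change in bond order.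

Where does the charge sit in the ring? The calculation gives 0.42 e on C3 and -0.68 e on O1, with 0.11 e on C2 and -0.34 e on N6.

How high is the saddle point? On the convention: barriers are counted from the separate reactants, each as the data set optimised it on its own; unless something else is named they are given in electronic energy, in the gas phase, at B3LYP-D3/TZVP. The energies are the RGD1 data set's own, at B3LYP-D3/TZVP; the set assigned the saddle point to this reaction with a trained classifier and reports no path followed from it at a DFT level; bond orders and charges are ours, at B3LYP-D3(BJ)/def2-SVP on the data set's geometries. For the forward direction the calculation gives a barrier of 64.7 kcal/mol in electronic energy at B3LYP-D3/TZVP in the gas phase (above the separate reactants, each as the data set optimised it on its own). Between the two sides it gives a reaction energy of 6.9 kcal/mol in electronic energy at B3LYP-D3/TZVP in the gas phase (between the molecules of the two sides, each as the data set optimised it on its own). For the way back it gives a reverse barrier of 57.8 kcal/mol in electronic energy at B3LYP-D3/TZVP in the gas phase (above the product as the data set optimised it on its own).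

What became of each guess? On the barrier: the blind forecast of 42.0 kcal/mol for the barrier in electronic energy at B3LYP-D3/TZVP in the gas phase (above the separate reactants, each as the data set optimised it on its own) came out 22.7 kcal/mol too low. On the new bond to nitrogen: the blind forecast of 1.75 Å for N6-C3 at the transition state came out 0.25 Å too long. On the breaking bond: the forecast of 2.00 Å for C2-N6 came out 0.36 Å too short. On the look of the saddle point: the blind forecast that the transition state would be late holds: the saddle point is late.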